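Bonds to make and break, by label, in `CCC[C:2](=[CH2:5])[C:6](C(=O)OC)=[N+:8]=[N-:7]>>CCC[C:2]1=[C:6](C(=O)OC)[N:8]=[N:7][CH2:5]1`. As drawn, from left to right, this step is a 1,5-electrocyclisation of a vinyldiazo compound to a 3H-pyrazole. C5-N7 is the new bond: it forms between the methylene end of the alkene and the outer nitrogen of the diazo group. None of the bonds on the left breaks outright. The reactant is an open chain with no ring. C2 carries a propyl chain, a double bond to C5, the methylene end with its two hydrogens, and a single bond to C6. C6 carries the ester group and is double-bonded to N8, the inner nitrogen of the diazo group, which has a formal plus charge; N7, the outer nitrogen, has the formal minus charge. The product is a neutral ring of five atoms with no formal charges: C2, C6, N8, N7 and C5. C5-C2 drops to a single bond, and C5 is now a ring methylene between N7 and C2. C2-C6 rises to a double bond, with the propyl chain on C2 and the ester group on C6. On this side C6 has a single bond to N8, and N8 and N7 are joined by a double bond in the ring. Reaction energies are differences between the reactant and the product, each at its lowest located minimum; the comparison is of electronic energies in the gas phase; one set of geometries, optimised at B3LYP-D3(BJ)/def2-SVP, serves both levels. This step's reaction energy is -6.7 kcal/mol at M06-2X/def2-TZVP and -10.9 kcal/mol at ωB97M-V/def2-TZVP: a shift of -4.2 kcal/mol. In this class, with 97 steps counted, the same change of level shifts the reaction energy by -3.8 kcal/mol in the median, by -4.5 kcal/mol to -3.5 kcal/mol in eight of ten; this step is among those counted and lies inside that span. Given a further step of the class, its reaction energy at M06-2X/def2-TZVP less 3.8 kcal/mol stands for the one at ωB97M-V/def2-TZVP, allowing 0.7 kcal/mol, as far as that span reaches from the median; what the margin covers is the shift's spread among the counted steps, not the error of either level. Applied to this step, the rule turns -6.7 kcal/mol into -10.5 kcal/mol (less 3.8 kcal/mol); at ωB97M-V/def2-TZVP the calculation gives -10.9 kcal/mol; 0.4 kcal/mol apart, inside the margin.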